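Which bonds does this step change, what does the calculation give for it, and what margin belongs to a further step of its class? In `Cc1ccc(-[c:3]2[n:2][s:4][c:1](=O)[o:8]2)o1`, C3 carries a furan ring, joined through a furan carbon next to the furan oxygen, and the other carbon next to that oxygen bears a methyl group; C1 carries a carbonyl oxygen. The reaction as drawn is `Cc1ccc(-[c:3]2[n:2][s:4][c:1](=O)[o:8]2)o1>>Cc1ccc([C:3]#[N+:2][S-:4])o1.O=[C:1]=[O:8]`. As drawn, from left to right, this step is a loss of carbon dioxide from a 1,3,4-oxathiazol-2-one to a nitrile sulfide. The left side is one molecule, built on a five-membered ring. Going round it, C3 is bonded to N2, N2 to S4, S4 to C1, C1 to O8, and O8 back to C3. N2 and S4 carry no further group. The right side holds two molecules. One is the nitrile sulfide `Cc1ccc([C:3]#[N+:2][S-:4])o1`, an open chain in which the furan ring stands on C3, N2 has a formal positive charge and the terminal S4 a formal negative charge. The other is carbon dioxide, `O=[C:1]=[O:8]`, with C1 between O8 and the former carbonyl oxygen. Two bonds break, C3-O8 and S4-C1, and no pair of atoms is newly bonded on the product side. C1-O8 rises to a double bond. C3-N2 is drawn double in the ring and triple in the chain. The energies are electronic, in the gas phase; reaction energies are differences between the separate, relaxed molecules of the two sides; the geometries come from B3LYP-D3(BJ)/def2-SVP and stay the same at both levels. The reaction energy of this step is 13.2 kcal/mol at B3LYP-D3(BJ)/def2-SVP, 10.9 kcal/mol at B3LYP-D3(BJ)/def2-TZVP; that is a shift of -2.3 kcal/mol. Among the 261 steps counted for this class, the shift has its median at -2.9 kcal/mol; -3.2 kcal/mol to -2.2 kcal/mol holds eight of ten; this step, one of those counted, lies inside that span. For a further step of this class, take 2.9 kcal/mol off its reaction energy at B3LYP-D3(BJ)/def2-SVP to estimate the one at B3LYP-D3(BJ)/def2-TZVP, with a margin of 0.7 kcal/mol (how far that span reaches from its median); the margin is on the shift between the two levels alone, not on how accurate either level is. Worked on this step, 13.2 kcal/mol less 2.9 kcal/mol makes 10.3 kcal/mol, where B3LYP-D3(BJ)/def2-TZVP gives 10.9 kcal/mol; the difference, 0.6 kcal/mol, is inside the margin. B3LYP-D3(BJ)/def2-TZVP puts this step's reaction energy too low: on the same geometries ωB97M-V/def2-TZVP gives +21.6 kcal/mol.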